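In the step `Fc1ccc([N:7]=[N+:9]=[N-:4])cc1.CS[C:2]#[C:8]C>>CS[c:2]1[n:7](-c2ccc(F)cc2)[n:9][n:4][c:8]1C`, a fluorophenyl ring sits on N7, which stands at one end of a chain of three nitrogens running through N9 to the terminal N4. The fluorine lies opposite the point where this ring is attached. Across from the chain, the triple bond C2-C8 carries a methylthio group on C2 and a methyl group on C8. The step drawn here, read from left to right, is a 1,3-dipolar cycloaddition of an azide to an alkyne. Partner A is `[N-:4]=[N+:9]=[N:7]c1ccc(F)cc1`, which bears N4, N7 and N9, and partner B is `C[C:8]#[C:2]SC`, which bears C2 and C8. Two bonds form, N7-C2 and N4-C8, and none is drawn as breaking. The product carries a five-membered ring of three nitrogens and two carbons, with the fluorophenyl ring on a nitrogen and the methylthio and methyl groups on the carbons. By bond order is meant the Wiberg bond order in the IAO basis, by charge the IAO charge, at B3LYP-D3(BJ)/def2-SVP.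

The forecaster reasoned that the sulfur lone pair would push electron density into the triple bond and make C8 the nucleophilic end of partner B. The forecaster judged N4 to be the electrophilic end of partner A, and it thought the fluorinated ring would add slightly to that character. C8 and N4 should therefore be the best match, so N4-C8 should be the shorter bond at the transition state and further along than N7-C2. The forecaster thought partner A would have to bend strongly and partner B would have to lose linearity, and it reasoned that the sulfur group would lower that cost modestly.

The calculation locates the transition state as a saddle point with a single imaginary frequency of 384i cm-1. The path has a single stage. The optimised structure has 2.27 Å for N7-C2 and 2.09 Å for N4-C8 at the transition state. The forecast of 2.35 Å for N7-C2 came out 0.08 Å too long, which counts as a hit. For the second forming bond, the forecast of 2.15 Å for N4-C8 came out 0.06 Å too long, which counts as a hit. In terms of bond order, the bond order of N7-C2 at the transition state, 0.24, is smaller than that of N4-C8, 0.33. Within the partners, the same structure has an N9-N4 bond order of 2.10 at the transition state and a C2-C8 bond order of 2.38. Measured along the whole path, N7-C2 stands at 20% of its change in bond order and N4-C8 stands at 25% of its change in bond order. On the relative progress of the two bonds, the blind forecast that N4-C8 would be further along than N7-C2 at the transition state does not hold: at the transition state, N4-C8 and N7-C2 are about equally far along. The two forming bonds have made 22% of their change in bond order on average at the transition state, and the saddle point is early.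

Which partner gives electrons at this point? Partner B has given up 0.03 e of charge at the transition state, and partner A has taken up 0.03 e of charge at the transition state. Which pairing of frontier orbitals has the narrower gap? The gap from the HOMO of partner A to the LUMO of partner B at B3LYP-D3(BJ)/def2-SVP, 6.5 eV, is larger than the gap from the HOMO of partner B to the LUMO of partner A at B3LYP-D3(BJ)/def2-SVP, 4.6 eV.

How high is the barrier? For the energies, what follows is electronic energy at ωB97M-V/def2-TZVP on geometries from B3LYP-D3(BJ)/def2-SVP in the gas phase wherever nothing else is named, with each barrier counted from the complex of the two partners. The calculation gives a 25.3 kcal/mol barrier in electronic energy above the complex of the two partners at ωB97M-V/def2-TZVP//B3LYP-D3(BJ)/def2-SVP in the gas phase. The blind forecast of 24.0 kcal/mol for the barrier in electronic energy above the complex of the two partners at ωB97M-V/def2-TZVP//B3LYP-D3(BJ)/def2-SVP in the gas phase came out 1.3 kcal/mol too low, which counts as a hit. What does it cost to bend each partner into shape? The electronic distortion energy of partner A at B3LYP-D3(BJ)/def2-SVP in the gas phase, 19.4 kcal/mol, is larger than that of partner B, 10.4 kcal/mol. Against this cost stands an electronic interaction energy of -15.4 kcal/mol between the two distorted partners at the transition state at B3LYP-D3(BJ)/def2-SVP in the gas phase. Where does the step end? The path closes with a reaction energy of -65.8 kcal/mol in electronic energy between the minima at the two ends of the path at ωB97M-V/def2-TZVP//B3LYP-D3(BJ)/def2-SVP in the gas phase.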